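The step under discussion is drawn as `C=[C:4]([N:3]=[C:8](C)C)[C:9](C)=O>>C=[C:4]=[N:3][C:8](C)(C)[C:9](C)=O`, and the structures name what sits at its reacting atoms: C4 carries a methylene end and an acetyl group, whose carbonyl carbon is C9, and C8 carries two methyl groups. Steps of two public data sets, computed anew, with the same pattern of forming, breaking and order-changing bonds between the same elements make up its class.

The reactant `C=[C:4]([N:3]=[C:8](C)C)[C:9](C)=O` is an open chain. Its backbone runs from the methylene end through C4 and N3 to C8, with C4-N3 drawn single and C8-N3 drawn double, and a further double bond joins C4 to the methylene carbon. The acetyl group hangs from this backbone by C9-C4. Besides that bond, C9 bears its methyl group and its oxygen, and these stay as drawn on both sides of the step. N3 carries two neighbours, C4 and C8, and no hydrogen. C8 carries no hydrogen either: its bonds go to N3 and to the two methyl groups. Neither side of the reaction bears a formal charge.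

The step carries the acetyl group from C4 to C8, across N3. C9-C4 breaks. C9-C8 forms. C4-N3 rises to a double bond. C8-N3 drops to a single bond. The bond from C4 to the methylene carbon stands outside the list of changes. At the saddle point the reacting atoms C4, N3, C8 and C9 form a ring of four atoms. In the product `C=[C:4]=[N:3][C:8](C)(C)[C:9](C)=O`, C4 now bears two double bonds, one to the methylene carbon and one to N3, and C8 now bears the acetyl group beside its two methyl groups and N3.

Barriers from the minimum at the reactant end of the path, in electronic energy, in the gas phase, on geometries optimised at B3LYP-D3(BJ)/def2-SVP. 83.3 kcal/mol at B3LYP/def2-SVP, 81.8 kcal/mol at B3LYP-D3(BJ)/def2-SVP: this step's barrier moves by -1.5 kcal/mol between the two. For that change the class's median is -0.6 kcal/mol over 135 steps computed alike; eight of ten lie between -1.4 kcal/mol and +0.3 kcal/mol; this step lies under the lower end of that span. For a next step of this class computed alike: add the class's median to the barrier at B3LYP/def2-SVP and allow for 0.9 kcal/mol: in eight of ten or more of these steps the sum lay that near the barrier at B3LYP-D3(BJ)/def2-SVP. This step's own sum, 82.7 kcal/mol, misses its barrier at B3LYP-D3(BJ)/def2-SVP by 0.9 kcal/mol: within the allowance; that allowance is the span's longer side: a step can lie beyond the nearer end of the span and within the allowance; without the median added the miss is 1.5 kcal/mol; this step is one of the 135 steps counted.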